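Looking at `CO[C:2]1([NH2:5])C[C:8]1(C)C` beside `[NH:9]=[CH2:1]`, the forecaster thought of a group transfer in which a ring bond of the three-membered ring would play the part of a pi bond. Let us put the drawn structures on the board ourselves. In the reactants, C2 carries the methoxy group and the amino nitrogen N5, and C8 carries two methyl groups. In the product `[H]/[N:5]=[C:2](\C[C:8](C)(C)[NH:9][CH3:1])OC` the small ring is gone. Between the two pictures, C1-H5 forms, C8-N9 forms, N5-H5 breaks and C8-C2 breaks. The reacting atoms make up a ring of six.

How did the reasoning go on from there? The forecaster reasoned that opening the small ring should push the reaction forward, and that the new carbon-nitrogen double bond next to the methoxy group should help as well. Against this, the forecaster argued that a hydrogen would have to be pulled off nitrogen while the imine nitrogen pushes into a carbon bearing two methyl groups. The forecaster judged such a transfer with carbon-carbon cleavage to be demanding, but expected part of the driving force to be felt at the saddle point. For the geometry, the forecaster pictured the hydrogen roughly between its two partners, with the new bond to carbon expected to be stretched. The forecaster thought that the new carbon-nitrogen bond would be only partly made. Bond making and bond breaking were expected to balance, and the forecaster assumed a moderate release of energy, so the transition state should be central.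

Now we turn to the calculated saddle point, beginning with its geometry. The calculation gives C1-H5 at 1.50 Å and C8-N9 at 2.26 Å and N5-H5 at 1.20 Å and C8-C2 at 2.21 Å at the transition state. Before we ask how far each bond has changed, a word on the quantities: charges are IAO charges and bond orders are Wiberg bond orders in the IAO basis, at B3LYP-D3(BJ)/def2-SVP on the data set's geometries. On the ring bond we find that C8-C2 stands at 71% of its change in bond order at the transition state. On the other three we find that at the transition state, C1-H5, C8-N9 and N5-H5 are about equally far along. Over all four, the calculation says that the four forming and breaking bonds have made 46% of their change in bond order on average at the transition state.

Next we need the energies, and we fix the convention: what follows is electronic energy at B3LYP-D3/TZVP in the gas phase wherever nothing else is named, with each barrier counted from the separate reactants, each as the data set optimised it on its own. The saddle point and the energies, at B3LYP-D3/TZVP, come from the RGD1 data set, which assigned the saddle point to this reaction with a trained classifier and reports no path followed from it at a DFT level; ours, on the data set's geometries, are the bond orders and charges, at B3LYP-D3(BJ)/def2-SVP. For the forward direction the calculation gives a 46.4 kcal/mol barrier in electronic energy at B3LYP-D3/TZVP in the gas phase (above the separate reactants, each as the data set optimised it on its own). Between the two sides it gives a -37.7 kcal/mol reaction energy in electronic energy at B3LYP-D3/TZVP in the gas phase (between the molecules of the two sides, each as the data set optimised it on its own). For the way back we have a reverse barrier of 84.1 kcal/mol in electronic energy at B3LYP-D3/TZVP in the gas phase (above the product as the data set optimised it on its own).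

We now go through the items one by one. On the barrier: the blind forecast of 38.0 kcal/mol for the barrier in electronic energy at B3LYP-D3/TZVP in the gas phase (above the separate reactants, each as the data set optimised it on its own) lies 8.4 kcal/mol under the calculated value. On the bond from carbon to the transferred hydrogen: the blind forecast of 1.40 Å for C1-H5 at the transition state is 0.10 Å shorter than the calculated value and counts as a hit. On the new carbon-nitrogen bond: the forecast of 2.05 Å for C8-N9 is 0.21 Å shorter than the calculated value. On the position of the saddle point: the blind forecast that the transition state would be central holds: the saddle point is central. A second calculation, at the more reliable ωB97M-V/def2-TZVP//B3LYP-D3(BJ)/def2-SVP and with each molecule at its lowest located minimum, gives this step a forward barrier of 57.2 kcal/mol.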